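The forecaster could see the structures, the bonds that change, the level and the medium. Every number of the calculation was hidden from it. The reaction before it was `CC[C:4]#[N+:8][CH2-:9].O=C(C(F)(F)F)[C:5]1=[CH:7]CCC1>>CC[C:4]1=[N:8][CH2:9][C@H:7]2CCC[C@@:5]12C(=O)C(F)(F)F`.

The step drawn here, read from left to right, is a 1,3-dipolar cycloaddition of a nitrile ylide to an alkene.

Partner A is `[CH2-:9][N+:8]#[C:4]CC`, which bears C4, N8 and C9, and partner B is `O=C([C:5]1=[CH:7]CCC1)C(F)(F)F`, which bears C5 and C7. C4 carries the ethyl group and is joined to N8, which is joined to C9, the methylene end. C5 and C7 are the two ends of the double bond in the five-membered ring of partner B, and C5 also carries the trifluoroacetyl group. Two bonds form, C4-C5 and C9-C7. C5-C7 drops to a single bond, and C4-N8 drops from a triple to a double bond. The product as drawn has two five-membered rings that share one bond, and in it C5 is bonded to four carbon atoms.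

What should happen at the two new bonds? The forecaster reasoned that partner A would donate electrons into the empty orbital of partner B. It reasoned that the trifluoroacetyl group on C5 should make the double bond strongly electron poor. The forecaster expected the donating orbital to be largest on C9 (probably a mistake, as in a simple nitrile ylide it is usually largest on the nitrile carbon, here C4) and the accepting orbital to be largest on C7. It concluded that C9-C7 should be the more advanced of the two forming bonds at the transition state. The forecaster reasoned that C4-C5 should trail at a carbon that was becoming quaternary next to the trifluoromethyl ketone.

How high should the barrier be? The forecaster argued that partner A should be very nucleophilic and that partner B should be very electrophilic. It expected a small gap between the frontier orbitals to give a low barrier above the complex of the two partners. The forecaster thought that the trifluoroacetyl group and the ring fusion should keep the barrier from being lower still.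

Where should the transition state lie? The forecaster judged that a strongly exothermic step should have its transition state early on the path.

How many stages does the path have? The path has a single stage.

How high is the barrier? From here on, unless the sentence names something else, read every energy as electronic energy at ωB97M-V/def2-TZVP on geometries from B3LYP-D3(BJ)/def2-SVP in the gas phase and every barrier as measured from the complex of the two partners. The calculation gives a 2.4 kcal/mol barrier in electronic energy above the complex of the two partners at ωB97M-V/def2-TZVP//B3LYP-D3(BJ)/def2-SVP in the gas phase. The blind forecast of 9.0 kcal/mol for the barrier in electronic energy above the complex of the two partners at ωB97M-V/def2-TZVP//B3LYP-D3(BJ)/def2-SVP in the gas phase turned out 6.6 kcal/mol too high. Computed from end to end, the step has a reaction energy that comes to -69.4 kcal/mol in electronic energy between the minima at the two ends of the path at ωB97M-V/def2-TZVP//B3LYP-D3(BJ)/def2-SVP in the gas phase.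

What does the saddle point look like? It has a single imaginary frequency of 228i cm-1. The optimised structure has C4-C5 at 2.65 Å at the transition state. The forecast of 2.70 Å for C4-C5 turned out 0.05 Å too long, which counts as a hit. For the other new bond, the saddle point shows C9-C7 at 2.41 Å. The forecast of 2.20 Å for C9-C7 turned out 0.21 Å too short. The product end of the path has C4-C5 at 1.54 Å at the product end of the path and C9-C7 at 1.55 Å.

What does reaching the saddle point cost each partner? The electronic distortion energy of partner A at B3LYP-D3(BJ)/def2-SVP in the gas phase, 11.2 kcal/mol, is larger than that of partner B, 4.6 kcal/mol. Against that stands an electronic interaction energy of -24.3 kcal/mol between the two distorted partners at the transition state at B3LYP-D3(BJ)/def2-SVP in the gas phase.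

Which way does charge move? The frontier orbitals place the HOMO of partner A at -5.3 eV at B3LYP-D3(BJ)/def2-SVP and the LUMO of partner B at -2.3 eV at B3LYP-D3(BJ)/def2-SVP. The gap from the HOMO of partner B to the LUMO of partner A at B3LYP-D3(BJ)/def2-SVP, 7.4 eV, is larger than the gap from the HOMO of partner A to the LUMO of partner B at B3LYP-D3(BJ)/def2-SVP, 3.0 eV. The bond orders are of Wiberg's kind, in the IAO basis and the charges are IAO charges, at B3LYP-D3(BJ)/def2-SVP. Partner A has given up 0.28 e of charge at the transition state, and partner B has taken up 0.28 e of charge at the transition state. On its way to the saddle point, the path runs from a charge of 0.03 e on C4 at the reactant end of the path to a charge of 0.11 e on C4 at the transition state.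

How far have the bonds come? The saddle point has a bond order of 0.08 for C4-C5 and a bond order of 0.26 for C9-C7. Among the bonds already present, the same structure has a bond order of 1.56 for C5-C7 and a bond order of 1.40 for C9-N8. C4-C5 stands at 8% of its change in bond order, and C9-C7 stands at 23% of its change in bond order. On average the two forming bonds stand at 15% of their change in bond order. The blind forecast that the transition state would be early holds: this is an early transition state.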